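The forecaster thought first of a cycloaddition in which both new bonds are made in a single transition state. I want to retell that reasoning before I look at any number.

Let me read the structures myself. Partner A is `[CH2:2]=[CH:7][C:8](=[CH2:6])OC(C)=O`, which bears C2, C6, C7 and C8, and partner B is `N#C[C:5]#[C:4]C#N`, which bears C4 and C5. In partner A the four carbons run C2, C7, C8, C6, and the acetoxy oxygen sits on C8. In partner B each carbon of the triple bond bears a cyano group. Two bonds form: C2-C5 forms and C6-C4 forms. That closes a six-membered ring in the product. As drawn, C7-C8 rises to a double bond. C2-C7 drops to a single bond. C8-C6 drops to a single bond as well, and C5-C4 drops from a triple to a double bond. Nothing breaks.

Now the forecast. The forecaster reasoned that the two cyano groups pull electron density out of the triple bond. It reasoned that this should make the triple bond a willing partner. The forecaster judged the ester oxygen to be a mild donor that would raise the reactivity of the four-carbon unit. The barrier was therefore expected to lie below that of a pairing without such groups. The forecaster thought that the oxygen would put the largest frontier density on the terminus next to the substituted carbon. The triple-bond partner is symmetric as drawn, so the forecaster argued that any unevenness should come from the other side. It expected the contact at that terminus to be the shorter of the two new contacts at the transition state. The forecaster assumed a strongly energy-releasing addition, since two pi bonds would be traded for two sigma bonds. Such an addition should reach its transition state with the new bonds still long. The forecaster concluded that the transition state would be early.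

That is the forecast. Now I go through the calculation, geometry first.

I start with the bond at the unsubstituted end. The optimised saddle point has C2-C5 measuring 2.34 Å at the transition state. On this distance, the forecast of 2.26 Å for C2-C5 came out 0.08 Å too short, which counts as a hit.

Next the bond at the terminus beside C8. There I find C6-C4 measuring 2.27 Å. The forecast of 2.16 Å for C6-C4 came out 0.11 Å too short, which counts as a hit. I set the two side by side: C6-C4 at the transition state, 2.27 Å, is shorter than C2-C5, 2.34 Å. For scale, the finished ring shows C2-C5 measuring 1.51 Å at the product end of the path and C6-C4 measuring 1.51 Å.

How far have the bonds come? I need a definition before I go on: by bond order is meant the Wiberg bond order in the IAO basis, by charge the IAO charge, at B3LYP-D3(BJ)/def2-SVP. With that settled, C2-C5 has made 25% of its change in bond order at the transition state, and C6-C4 has made 29% of its change in bond order. The triple bond is my next check, and the computed structure has C5-C4 with a bond order of 2.22. As for the place of the saddle point on the path, the blind forecast that the transition state would be early holds: the saddle point is early.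

Now the energies. A convention comes before them: barriers are counted from the separated molecules; unless something else is named they are given in electronic energy with zero-point energy, in the gas phase, at ωB97M-V/def2-TZVP//B3LYP-D3(BJ)/def2-SVP. I look at the whole reaction, where the calculation gives a -68.4 kcal/mol reaction energy in electronic energy with zero-point energy between the separate, relaxed molecules of the two sides at ωB97M-V/def2-TZVP//B3LYP-D3(BJ)/def2-SVP in the gas phase. What does the climb consist of? In the decomposition, the 15.3 kcal/mol of electronic energy to distort partner A, the 14.7 kcal/mol of electronic energy to distort partner B and the electronic interaction energy of -19.0 kcal/mol between them add up to the barrier of 11.0 kcal/mol in electronic energy above the separated molecules at B3LYP-D3(BJ)/def2-SVP in the gas phase. That leaves the height I set out to find. The climb comes out as a 15.0 kcal/mol barrier in electronic energy with zero-point energy above the separated molecules at ωB97M-V/def2-TZVP//B3LYP-D3(BJ)/def2-SVP in the gas phase. Against that value, the blind forecast of 13.0 kcal/mol for the barrier in electronic energy with zero-point energy above the separated molecules at ωB97M-V/def2-TZVP//B3LYP-D3(BJ)/def2-SVP in the gas phase came out 2.0 kcal/mol too low, which counts as a hit.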